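Here is the step in front of me: `CC(C)(C)OC(=O)[C:3]([S:1][CH2:2][CH:6]=[CH2:4])=[CH2:5]>>CC(C)(C)OC(=O)[C:3](=[S:1])[CH2:5][CH2:4][CH:6]=[CH2:2]`.

The forecaster thought at once of six atoms in a cyclic array. The step drawn here, read from left to right, is a Claisen-type [3,3]-sigmatropic rearrangement of an allyl vinyl or allyl aryl ether, sulfide or amine.

I read the drawing before I do anything else. C3 carries the tert-butyl ester group, the sulfur S1 and the methylene end C5. That ester group stays on C3 on both sides of the arrow. S1 also carries C2, and C2 is joined to C6, which ends in the methylene carbon C4. Counting from C5 through C3, S1, C2 and C6 to C4 gives six atoms. I commit to that chain.

Now the changes as drawn. The new bond C5-C4 forms between the two carbon ends. S1-C2 breaks. C3-S1 rises to a double bond, and C2-C6 rises to a double bond. C5-C3 drops to a single bond, and C6-C4 drops to a single bond. In the product, C2 is the end of a new vinyl unit, and the chain runs C3, C5, C4, C6, C2. This path has the boat shape: at the saddle point, the six atoms of the ring lie roughly as in the boat form of cyclohexane.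

The forecaster reasoned that the boat would cost more than a chair because of eclipsing across the ring. A closer approach of the non-bonding termini should add to that cost. The forecaster judged the pull toward the product to be weak, since a carbon-sulfur double bond would be weak beside a carbon-oxygen one. A weak pull should give a central transition state, with the forming and the breaking bond at a like stage. The forecaster expected C5-C4 to sit at a length typical of such shifts. It reasoned that S1-C2 would start longer than any carbon-carbon bond and would then stretch. The forecaster argued that eclipsing in the boat would push the termini apart and stretch that bond a little further. The forecaster concluded that the cost of the shift itself, the boat penalty and the weak pull would fix one figure for the barrier.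

Now I turn to the calculation, and I take the geometry first. The path has a single stage. I begin with the breaking bond. The optimised structures give S1-C2 measuring 1.83 Å at the reactant end of the path. Next comes S1-C2 measuring 2.41 Å at the transition state. The forecast of 2.45 Å for S1-C2 turned out 0.04 Å too long, which counts as a hit.

I move to the forming bond, the one that joins the two carbon ends. Here the calculation shows C5-C4 measuring 2.17 Å. The forecast of 2.30 Å for C5-C4 turned out 0.13 Å too long, which counts as a hit.

Lengths are one measure, and I want a second one for the whole ring. Charges are IAO charges and bond orders are Wiberg bond orders in the IAO basis, at B3LYP-D3(BJ)/def2-SVP. I start with the two bonds drawn as forming and breaking, which show C5-C4 with a bond order of 0.40 at the transition state and S1-C2 with a bond order of 0.42. Around C3 I find C3-S1 with a bond order of 1.38 and C5-C3 with a bond order of 1.46. Around C6 I find C2-C6 with a bond order of 1.47 and C6-C4 with a bond order of 1.45. I set two values for sulfur side by side: a charge of 0.18 e on S1 at the reactant end of the path and a charge of -0.02 e on S1 at the transition state.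

How far has each bond come? C5-C4 has covered 40% of the way to its product bond order. S1-C2 has covered 57% of the way to its product bond order. The two forming and breaking bonds have made 49% of their change in bond order on average. The blind forecast that the transition state would be central holds: the saddle point is central.

Energies come in at this point. The setting, unless another is named: electronic energy, ωB97M-V/def2-TZVP//B3LYP-D3(BJ)/def2-SVP, the gas phase, with a barrier measured from the minimum at the reactant end of the path. For the step as a whole, the calculation arrives at a reaction energy of -0.6 kcal/mol in electronic energy between the minima at the two ends of the path at ωB97M-V/def2-TZVP//B3LYP-D3(BJ)/def2-SVP in the gas phase.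

Does the medium matter? At B3LYP-D3(BJ)/def2-SVP, in electronic energy, the SMD (solvation model based on density) continuum model of acetonitrile in place of the gas phase lowers the barrier, counted from the reactant at its lowest located minimum, by 1.9 kcal/mol. At B3LYP-D3(BJ)/def2-SVP, in electronic energy, the SMD (solvation model based on density) continuum model of toluene in place of the gas phase lowers the barrier, counted from the reactant at its lowest located minimum, by 1.3 kcal/mol.

I still owe the height of the climb itself. One set of structures, the saddle point and the minima on both sides as optimised at B3LYP-D3(BJ)/def2-SVP, gives a barrier in electronic energy above the minimum at the reactant end of the path in the gas phase of 24.0 kcal/mol at B3LYP-D3(BJ)/def2-SVP, 25.4 kcal/mol at B3LYP/6-31G(d), 24.8 kcal/mol at B3LYP-D3(BJ)/def2-TZVP, 26.8 kcal/mol at PBE0-D3(BJ)/def2-TZVP and 30.9 kcal/mol at ωB97M-V/def2-TZVP. The blind forecast of 31.0 kcal/mol for the barrier in electronic energy above the minimum at the reactant end of the path at ωB97M-V/def2-TZVP//B3LYP-D3(BJ)/def2-SVP in the gas phase turned out 0.1 kcal/mol too high, which counts as a hit.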